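Exam question: follow the reaction `C[Si](C)(C)[CH:1]=[N+:2]=[N-:9].C[C:8]#[C:3]C=O>>C[Si](C)(C)[C@H:1]1[N:2]=[N:9][C:8](C)=[C:3]1C=O` along its path, from the reactant end to the product end, and say where its transition state lies and how high its barrier stands.

Five atoms make up the ring in which the bonds change: C1, N2, N9, C8 and C3. The diazo compound `C[Si](C)(C)[CH:1]=[N+:2]=[N-:9]` brings three of them: C1, which carries the trimethylsilyl group and one hydrogen, N2, bonded to C1, and the terminal N9, bonded to N2. The alkyne `C[C:8]#[C:3]C=O` brings the other two: C3, which carries the aldehyde group, and C8, which carries the methyl group. Two bonds form, C1-C3 and N9-C8, and they close the ring of the product `C[C:8]1=[C:3](C=O)[C@@H:1]([Si](C)(C)C)[N:2]=[N:9]1`. In that ring C1-N2 drops to a single bond, and C3-C8, a triple bond in the alkyne, is a double bond. The ring holds N2 and N9 side by side, with C1 and C8 as their neighbours. C1 keeps its trimethylsilyl group, and C3 keeps the aldehyde group.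

The step drawn here, read from left to right, is a 1,3-dipolar cycloaddition of a diazo compound to an alkyne.

Bond orders are Wiberg bond orders in the IAO basis. What follows is electronic energy at B3LYP-D3(BJ)/def2-SVP in the gas phase, with each barrier counted from the complex of the two partners, wherever nothing else is named.

The atoms to watch along the path are C1, C3, N9 and C8: the point at 2% of the stretch of the path in which the bonds change has an electronic energy at B3LYP-D3(BJ)/def2-SVP in the gas phase of 8.9 kcal/mol above the complex of the two partners, with 2.70 Å for C1-C3 (bond order 0.05), 2.50 Å for N9-C8 (0.08).

Where does the transition state lie on the path? The transition state lies at 36% of the stretch of the path in which the bonds change. Which lengths and bond orders do C1-C3 and N9-C8 have at that place? The point at 36% of the stretch of the path in which the bonds change has an electronic energy at B3LYP-D3(BJ)/def2-SVP in the gas phase of 17.5 kcal/mol above the complex of the two partners, with 2.32 Å for C1-C3 (bond order 0.27), 2.10 Å for N9-C8 (0.35). How far have the two forming bonds come there, by their bond orders? The two forming bonds have made 27% of their change in bond order at the transition state, on average: by that measure (under 40% early, over 60% late) it is early; where it lies on the way, in per cent of the stretch, is another measure.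

How high does the barrier stand? The calculation gives a barrier that comes to 17.5 kcal/mol above the complex of the two partners, in electronic energy at B3LYP-D3(BJ)/def2-SVP in the gas phase. Beside it stands a barrier that comes to 19.6 kcal/mol above the complex of the two partners, in electronic energy at ωB97M-V/def2-TZVP//B3LYP-D3(BJ)/def2-SVP in the gas phase. The path has a single stage.

Then the bonds to look at are C1-C3 and N9-C8 again: the point at 74% of the stretch of the path in which the bonds change has an electronic energy at B3LYP-D3(BJ)/def2-SVP in the gas phase of 8.9 kcal/mol below the complex of the two partners, with 1.85 Å for C1-C3 (bond order 0.79), 1.68 Å for N9-C8 (0.87). The point at 74% of that stretch is not the path's end: its energy stands 41.5 kcal/mol above the minimum at the product end of the path. The step has a -50.4 kcal/mol reaction energy between the minima at the two ends of the path, in electronic energy at B3LYP-D3(BJ)/def2-SVP in the gas phase.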